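What could the forecaster see? It could see the structures and the list of bonds that change, and it could see no number of the calculation. The reaction as drawn is `COc1c(cc2c(cccc2)n1)-c1cnc([nH]1)[C@@H](NC(=O)C1C[N:8](C1)C)C.CNC(=O)[CH2:3][Cl:9]>>CNC(=O)[CH2:3][N@+:8]1(C)C[C@@H](C(=O)N[C@@H](C)c2ncc(-c3cc4ccccc4nc3OC)[nH]2)C1.[Cl-:9]`. As drawn, the step is an SN2 attack on an alkyl halide by a tertiary amine. The reactant with the four-membered ring, one member of which is a nitrogen bearing a methyl group, is the substrate. That nitrogen is N8. The other reactant, the chloroacetamide, carries Cl9 on C3, and C3 is joined to the amide carbonyl carbon. N8-C3 forms and C3-Cl9 breaks; in the product N8 bears a positive formal charge and Cl9 stands as chloride.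

What must a barrier here pay for? The forecaster reasoned that charge separation would be the main penalty, since two neutral molecules would have to develop an ammonium centre and a chloride-like fragment. It reasoned that the transition state should be fairly late, with the bond to chlorine stretched. What might offset that cost? The forecaster thought that the amide carbonyl should activate C3. It expected the amide hydrogen of the chloroacetamide to stabilise the developing chloride. It also expected the polarisable substrate to absorb part of the growing dipole. The forecaster reasoned that joining two molecules into one should add a further cost in free energy. The forecaster argued that the activated carbon and the stabilised chloride should make the transition state a little less late than for a plain methyl chloride. The forecaster guessed a length for N8-C3 and a length for C3-Cl9 in the transition structure.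

How high is the barrier? The neural network potential OrbMol v2 gave energies and geometries. The scale is gas-phase free energy (298 K and 1 atm, Grimme's treatment of low modes), from the isolated molecules, unless noted. The calculation arrives at a barrier of 35.0 kcal/mol. The blind forecast of 29.0 kcal/mol for the barrier turned out 6.0 kcal/mol too low. The path was traced from one initial conformer.

How much of each bond is present at the saddle point? Wiberg bond orders and charges stem from GFN2-xTB. The optimised structure shows a bond order of 0.36 for N8-C3 in the transition state and a bond order of 0.51 for C3-Cl9.

What do the distances say? Two lengths frame the forming bond: N8-C3 at 1.50 Å in the path's last minimum and N8-C3 at 2.01 Å at the saddle. The guess of 2.00 Å for N8-C3 was 0.01 Å too short. The breaking bond needs its own pair of computed values: C3-Cl9 at 1.79 Å at the path's start and C3-Cl9 at 2.30 Å in the transition structure. The guess of 2.35 Å for C3-Cl9 was 0.05 Å too long. The potential approximates ωB97M-V in def2-TZVPD.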